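The bonds to be made and broken are read from the labelled reaction `O=[C:9]=[C:1](C1CCCC1)/[CH:8]=[CH:5]\[CH:6]=[CH2:3]>>O=[C:9]1[CH2:3][CH:6]=[CH:5][CH:8]=[C:1]1C1CCCC1`. The step drawn here, read from left to right, is a six-electron ring closure of a dienylketene to a cyclohexa-2,4-dienone. The one new connection is C9-C3, which joins the two ends of the open chain. No bond breaks outright; the five others change order. C9-C1 drops to a single bond, C8-C5 drops to a single bond, and C6-C3 drops to a single bond. C1-C8 rises to a double bond, and C5-C6 rises to a double bond.

The reactant is an open chain of six carbon atoms. C9 is the terminal ketene carbon: it bears the oxygen through a double bond, is double-bonded to C1, and carries no hydrogen. C1, the other ketene carbon, carries a cyclopentyl group and no hydrogen, and is singly bonded to C8. C8 and C5 each carry one hydrogen and share a double bond, drawn with C1 and C6 cis across it. C6 carries one hydrogen, is singly bonded to C5, and is double-bonded to C3, a methylene end with two hydrogens. The carbon-oxygen double bond at C9 and the cyclopentyl group on C1 stand on both sides of the reaction, and every hydrogen stays on the carbon that bears it in the reactant.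

The product is a six-membered carbocycle closed by the new C9-C3 bond. In it, C9 is a ketone carbon flanked by C1 and C3, C3 is a ring methylene, and the ring double bonds are C1-C8 and C5-C6, with the cyclopentyl group on C1.

B3LYP-D3(BJ)/def2-SVP for energies, geometries and harmonic frequencies alike, an ideal gas at 298.15 K and 1 atm; in this class one molecule passes through the saddle point, and barriers count from the reactant at its lowest located minimum. Added here are the changes in zero-point energy and thermal enthalpy and the entropy term, which is minus the temperature times the change in entropy. This reaction's barrier: 10.6 kcal/mol in electronic energy, 11.1 kcal/mol in free energy; the correction is +0.5 kcal/mol. By itself the entropy term is +1.4 kcal/mol: on one molecule's way to the saddle point, translation and nearly all rotation stay as they were. 66 reactions counted for the class: a median correction of +1.3 kcal/mol, four in five between +0.7 kcal/mol and +2.1 kcal/mol; here it lies under that range. What to try on a further reaction of the class: add 1.3 kcal/mol, allow a margin of 0.8 kcal/mol; at least four cases in five stayed inside that. Here: 11.9 kcal/mol by the sum, 11.1 kcal/mol by the calculation: 0.8 kcal/mol apart, inside the margin; the margin is the longer of that range's two sides from the median, so a reaction beyond the end nearer the median can still lie inside it.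

How often such an estimate holds was counted on some computed cases of the class; for further cases it may hold less often.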